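The forecaster could see the two drawn molecules, the bonds that change, and the level and medium at which an answer was wanted; it could see no energy, no length and no bond order from the calculation. In the drawings, partner A is `[CH:5]#[N+:2][CH2-:6]`, which bears N2, C5 and C6, and partner B is `CC(=O)C1=CC(=O)[CH:7]=[CH:9]C1=O`, which bears C7 and C9. The whole step reads `[CH:5]#[N+:2][CH2-:6].CC(=O)C1=CC(=O)[CH:7]=[CH:9]C1=O>>CC(=O)C1=CC(=O)[C@H:7]2[CH2:6][N:2]=[CH:5][C@H:9]2C1=O`. C5 and C6 are the two ends of a chain of three atoms with N2 in the middle, and the drawing puts the formal negative charge on C6 and the formal positive charge on N2. C7 and C9 are the two carbons of a ring double bond that carry hydrogen only, each standing next to a carbonyl carbon. C5-C9 forms and C6-C7 forms in the same step, so a new ring of five atoms is fused onto the six-membered ring of the starting molecule.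

The forecaster reasoned that a strongly nucleophilic three-atom unit was meeting a strongly electrophilic alkene. It reasoned that the frontier orbitals would therefore lie close in energy, and it expected the barrier to stand low but still above the free molecules. On the geometry, the forecaster argued that the methylene end should carry the greater part of the negative charge and so should attack ahead of the other end. The bond from that end was expected to be the shorter of the two at the saddle point, and the bond from the other carbon terminus was expected to remain the longer one. The forecaster concluded that a low barrier with forming bonds still long would mean an early transition state.

The geometry of the saddle point comes first. The optimised structure has a C5-C9 distance of 2.35 Å at the transition state. For this bond, the forecast of 2.55 Å for C5-C9 is 0.20 Å longer than the calculated value. The other contact appears with a C6-C7 distance of 2.56 Å. The forecast of 2.15 Å for C6-C7 is 0.41 Å shorter than the calculated value. The guess that the bond from the methylene end would be the shorter one does not hold: C6-C7 is longer than C5-C9.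

The next question is how far the electrons have moved at these separations. As a convention, bond orders are Wiberg bond orders in the IAO basis and charges are IAO charges, at B3LYP-D3(BJ)/def2-SVP. By this measure C5-C9 has covered 24% of the way to its product bond order at the transition state, and C6-C7 has covered 20% of the way to its product bond order. Concerning the place of the saddle point along the path, the blind forecast that the transition state would be early holds: this is an early transition state.

There remains the height of that point. For the energies, what follows is electronic energy at ωB97M-V/def2-TZVP on geometries from B3LYP-D3(BJ)/def2-SVP in the gas phase wherever nothing else is named, with each barrier counted from the separated molecules. The calculation yields a barrier in electronic energy above the separated molecules at ωB97M-V/def2-TZVP//B3LYP-D3(BJ)/def2-SVP in the gas phase that comes to -3.7 kcal/mol. On the height, the blind forecast of 4.0 kcal/mol for the barrier in electronic energy above the separated molecules at ωB97M-V/def2-TZVP//B3LYP-D3(BJ)/def2-SVP in the gas phase lies 7.7 kcal/mol over the calculated value.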